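`[CH:7]#[N+:3][O-:5].CC(C)C(=O)[CH:9]=[CH2:2]>>CC(C)C(=O)[C@H:9]1[O:5][N:3]=[CH:7][CH2:2]1`

`Br[C:7]#[N+:3][O-:5].CC(C)C(=O)[CH:9]=[CH2:2]>>CC(C)C(=O)[C@@H:9]1[O:5][N:3]=[C:7](Br)[CH2:2]1`

As drawn, from left to right, either reaction is a 1,3-dipolar cycloaddition of a nitrile oxide to an alkene.

Both reactions use the same alkene partner, a ketone that carries an isopropyl group on one side of its carbonyl and a vinyl group on the other. Its two vinyl carbons are the ones that react: C2 is the methylene end and C9 is the carbon bonded to the carbonyl. The carbonyl and the isopropyl group stay untouched. The other partner is a nitrile oxide, a chain of C7, N3 and O5, with a formal plus charge on N3 and a formal minus charge on O5. In both reactions two bonds form: C7-C2 and O5-C9. The alkene bond C2-C9 drops to a single bond, and C7-N3, drawn triple in the nitrile oxide, is drawn double in the product. No bond is drawn as breaking outright. The one thing changed is the group on C7: the hydrogen member has a hydrogen atom there, the bromo member a bromine atom. That group sits directly on a reacting atom, one that gains the new bond to C2. Each product is a five-membered ring of O5, N3, C7, C2 and C9, an isoxazoline, with the ketone side chain on C9 and the hydrogen or bromine still on C7.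

Which barrier is the lower is said only for gaps over 1.0 kcal/mol; for either member a barrier is the height above the separated molecules; no structure is optimised anew for either level: the geometries are those of B3LYP-D3(BJ)/def2-SVP; the numbers compared are electronic energies in the gas phase.

At M06-2X/def2-TZVP, the hydrogen member has a barrier of 11.7 kcal/mol and the bromo member one of 8.7 kcal/mol: the bromo member has the lower barrier, by 3.0 kcal/mol.

The barriers at ωB97M-V/def2-TZVP are 9.9 kcal/mol for the hydrogen member and 6.0 kcal/mol for the bromo member, a gap of 3.9 kcal/mol with the bromo member as the lower.

Between M06-2X/def2-TZVP and ωB97M-V/def2-TZVP the two barriers move by -1.8 kcal/mol (the hydrogen member) and -2.7 kcal/mol (the bromo member): the gap (the bromo member's barrier less the hydrogen member's) goes from -3.0 kcal/mol to -3.9 kcal/mol and so moves by 0.9 kcal/mol.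

For the 865 pairs counted in this class, which 961 reactions make up, a single barrier moves by a median of 3.1 kcal/mol, the gap of a pair by a median of 0.2 kcal/mol, signs left aside; eight of ten gaps stay within 0.6 kcal/mol; of the 479 pairs whose gap is called at M06-2X/def2-TZVP, the order at ωB97M-V/def2-TZVP is the same in 462, the reverse in none and too close to call in 17; the count takes in this pair too.

Should a further pair of this class come up, the gap at ωB97M-V/def2-TZVP is estimated as the gap at M06-2X/def2-TZVP, plus or minus 0.6 kcal/mol in eight cases of ten; a single barrier is another matter: its median move, 3.1 kcal/mol, is at least twice the gap's, 0.2 kcal/mol; these numbers are on the change of level alone, not on how true either level is.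

For this pair the gap's move is 0.9 kcal/mol: beyond the 0.6 kcal/mol that covers eight cases of ten; the order of the two holds, with the bromo member the lower at M06-2X/def2-TZVP as at ωB97M-V/def2-TZVP.

How often such an estimate holds was counted on some computed cases of the class; for further cases it may hold less often.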